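Notes on this step, labelled as drawn: `C[N-:6][N+:9]#[C:8]C(F)(F)F.COCC[C:7]#[CH:3]>>COCC[c:7]1[n:6](C)[n:9][c:8](C(F)(F)F)[cH:3]1`. On the left partner a methyl group sits on N6, which carries the negative formal charge. N6 is joined to N9, which carries the positive one, and N9 is triply bonded to C8, which bears the trifluoromethyl group. On the right partner C7 bears a two-carbon chain ending in a methoxy group, and C7 is triply bonded to C3, the alkyne end with its one hydrogen. Two bonds form, C8-C3 and N6-C7, and the product has a five-membered ring of C7, N6, N9, C8 and C3, with the methyl group on N6 and the trifluoromethyl group on C8. As drawn, from left to right, this step is a 1,3-dipolar cycloaddition of a nitrile imine to an alkyne.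

The saddle point, where the reacting atoms form a ring of five atoms, and the minima on both sides were optimised at B3LYP-D3(BJ)/def2-SVP in the gas phase. Every other level here is a single point on those geometries. How high is this saddle point above the separated molecules at each level? How far does each of those barriers lie from the one at the geometry's own level?

The setting, unless another is named: electronic energy, B3LYP-D3(BJ)/def2-SVP, the gas phase, with a barrier measured from the separated molecules. The starting figure for this saddle point is a barrier that comes to 5.0 kcal/mol above the separated molecules, in electronic energy at B3LYP-D3(BJ)/def2-SVP in the gas phase. The first single point gives a barrier that comes to 11.6 kcal/mol above the separated molecules, in electronic energy at B3LYP/def2-SVP//B3LYP-D3(BJ)/def2-SVP in the gas phase. The second brings a barrier that comes to 8.4 kcal/mol above the separated molecules, in electronic energy at B3LYP-D3(BJ)/def2-TZVP//B3LYP-D3(BJ)/def2-SVP in the gas phase. Third in line, the calculation has a barrier that comes to 9.8 kcal/mol above the separated molecules, in electronic energy at M06-2X/6-311+G(d,p)//B3LYP-D3(BJ)/def2-SVP in the gas phase. The last single point returns a barrier that comes to 9.5 kcal/mol above the separated molecules, in electronic energy at ωB97X-D/6-311+G(d,p)//B3LYP-D3(BJ)/def2-SVP in the gas phase.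

Now the other end of the path, where the ring is closed. The reference figure here is a reaction energy that comes to -119.3 kcal/mol between the separate, relaxed molecules of the two sides, in electronic energy at B3LYP-D3(BJ)/def2-SVP in the gas phase. The first single point gives a reaction energy that comes to -111.9 kcal/mol between the separate, relaxed molecules of the two sides, in electronic energy at B3LYP/def2-SVP//B3LYP-D3(BJ)/def2-SVP in the gas phase. The second brings a reaction energy that comes to -109.1 kcal/mol between the separate, relaxed molecules of the two sides, in electronic energy at B3LYP-D3(BJ)/def2-TZVP//B3LYP-D3(BJ)/def2-SVP in the gas phase. Third in line stands a reaction energy that comes to -118.9 kcal/mol between the separate, relaxed molecules of the two sides, in electronic energy at M06-2X/6-311+G(d,p)//B3LYP-D3(BJ)/def2-SVP in the gas phase. The last single point returns a reaction energy that comes to -120.7 kcal/mol between the separate, relaxed molecules of the two sides, in electronic energy at ωB97X-D/6-311+G(d,p)//B3LYP-D3(BJ)/def2-SVP in the gas phase.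

Back to the saddle point, for the shifts against the geometry's own level, with the levels in the same order. To begin with, going from B3LYP-D3(BJ)/def2-SVP to B3LYP/def2-SVP//B3LYP-D3(BJ)/def2-SVP, in electronic energy in the gas phase, raises the barrier, counted from the separated molecules, by 6.6 kcal/mol. Next, going from B3LYP-D3(BJ)/def2-SVP to B3LYP-D3(BJ)/def2-TZVP//B3LYP-D3(BJ)/def2-SVP, in electronic energy in the gas phase, raises the barrier, counted from the separated molecules, by 3.4 kcal/mol. Third, going from B3LYP-D3(BJ)/def2-SVP to M06-2X/6-311+G(d,p)//B3LYP-D3(BJ)/def2-SVP, in electronic energy in the gas phase, raises the barrier, counted from the separated molecules, by 4.8 kcal/mol. And for the last single point, going from B3LYP-D3(BJ)/def2-SVP to ωB97X-D/6-311+G(d,p)//B3LYP-D3(BJ)/def2-SVP, in electronic energy in the gas phase, raises the barrier, counted from the separated molecules, by 4.5 kcal/mol.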